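Which bonds change in `O=[C:5]1[CH:3]=[C:4](c2ccco2)[C@@H:7]1Cl>>O=[C:5]=[CH:3]/[C:4](c1ccco1)=[CH:7]/Cl`, how large is the barrier of this step in two kinds of calculation on one set of geometries, and what is to be allowed for on a next step of its class? C5-C7 has to break, and no new bond forms between atoms that were apart. C5-C3 rises to a double bond, C4-C7 rises to a double bond, and C3-C4 drops to a single bond. As drawn, from left to right, this step is an electrocyclic ring opening of a cyclobutenone to a vinylketene. The reactant has a ring of four carbon atoms, which run C5, C3, C4, C7 and back to C5. C5 is the carbonyl carbon, with its oxygen outside the ring. C3 carries one hydrogen and is doubly bonded to C4. C4 carries a furan ring, five-membered, with four carbons and one oxygen, attached through the carbon next to that oxygen. C7 is the one saturated ring atom: it bears one hydrogen and one chlorine, and it is a stereocentre drawn with a defined configuration. The furan atoms and the carbonyl oxygen carry no labels, and the furan ring is drawn alike on both sides. Reactant and product are isomers. In the product the four-membered ring is gone, and C5 is the central carbon of a ketene, doubly bonded to its oxygen and to C3. C7 has ceased to be a stereocentre; it bears its hydrogen and chlorine on the new double bond to C4, which is drawn with defined stereochemistry. The geometries come from B3LYP-D3(BJ)/def2-SVP; the barriers, electronic energies in the gas phase, count from the reactant at its lowest located minimum. 22.8 kcal/mol at B3LYP-D3(BJ)/def2-SVP, 21.9 kcal/mol at B3LYP-D3(BJ)/def2-TZVP: this step's barrier moves by -0.9 kcal/mol between the two. Of its class 578 steps are computed alike: for them that move has a median of -1.3 kcal/mol, and eight of ten lie between -2.1 kcal/mol and -0.7 kcal/mol: this step lies inside that span. For a next step of this class computed alike: add the class's median to the barrier at B3LYP-D3(BJ)/def2-SVP and allow for 0.8 kcal/mol: so near the sum came to the barrier at B3LYP-D3(BJ)/def2-TZVP in eight of ten or more of these steps. Held against this step: the sum, 21.5 kcal/mol, lies 0.4 kcal/mol from the barrier at B3LYP-D3(BJ)/def2-TZVP, 21.9 kcal/mol: inside the allowance.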